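Let us read the molecule before we ask anything of it. You are looking at `N=[C:5]=[N:1][C:6](=O)[NH2:2]`. Which groups sit on the reacting atoms? C5 is the middle carbon of a cumulated unit: on one side it carries a terminal imine nitrogen with one hydrogen, on the other side it is doubly bonded to N1. N1 in turn is singly bonded to C6, the carbonyl carbon, and C6 bears its oxygen and the amino group N2. So N2 and C5 are held apart by the chain through C6 and N1.

Now look at the product, `[H]/N=[C:5](\[N:1]=[C:6]=O)[NH2:2]`. Where has the amino group gone? It stands on C5. That means N2-C5 forms and C6-N2 breaks. The drawn structures show two further changes: N1-C5 drops to a single bond, and C6-N1 rises to a double bond. C6 ends up in a cumulated unit of its own, between N1 and the oxygen. The amino group has simply walked across, from one carbon on N1 to the other.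

What does the saddle point look like? The reacting atoms N2, C5, N1 and C6 form a ring of four atoms there. The saddle point and the minima on both sides of it were optimised at B3LYP-D3(BJ)/def2-SVP, and every other level you will meet is a single point on those geometries.

Two questions are open, then. How high is the barrier for this migration? And how do the two ends of the path stand in energy? One convention before you see an energy: unless something else is named, an energy here is an electronic energy at B3LYP-D3(BJ)/def2-SVP in the gas phase, and a barrier is counted from the minimum at the reactant end of the path.

For the climb the calculation finds a barrier of 37.2 kcal/mol in electronic energy above the minimum at the reactant end of the path at B3LYP-D3(BJ)/def2-SVP in the gas phase. Between the two ends it finds a reaction energy of -0.6 kcal/mol in electronic energy between the minima at the two ends of the path at B3LYP-D3(BJ)/def2-SVP in the gas phase.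

How does the number differ at another level? Take the closest name to begin with. The single points yield a barrier of 37.9 kcal/mol in electronic energy above the minimum at the reactant end of the path at B3LYP/def2-SVP//B3LYP-D3(BJ)/def2-SVP in the gas phase. Set against the geometry's own level, going from B3LYP-D3(BJ)/def2-SVP to B3LYP/def2-SVP//B3LYP-D3(BJ)/def2-SVP, in electronic energy in the gas phase, moves the barrier, counted from the minimum at the reactant end of the path, by 0.6 kcal/mol, which counts as about the same. The ends of the path are separated by a reaction energy of -0.2 kcal/mol in electronic energy between the minima at the two ends of the path at B3LYP/def2-SVP//B3LYP-D3(BJ)/def2-SVP in the gas phase.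

Next comes a different name with a different basis set. Here you get a barrier of 37.6 kcal/mol in electronic energy above the minimum at the reactant end of the path at M06-2X/def2-TZVP//B3LYP-D3(BJ)/def2-SVP in the gas phase. As for the shift, going from B3LYP-D3(BJ)/def2-SVP to M06-2X/def2-TZVP//B3LYP-D3(BJ)/def2-SVP, in electronic energy in the gas phase, moves the barrier, counted from the minimum at the reactant end of the path, by 0.4 kcal/mol, which counts as about the same. For the two minima you read a reaction energy of -0.8 kcal/mol in electronic energy between the minima at the two ends of the path at M06-2X/def2-TZVP//B3LYP-D3(BJ)/def2-SVP in the gas phase.

One level remains. It comes out with a barrier of 35.9 kcal/mol in electronic energy above the minimum at the reactant end of the path at ωB97M-V/def2-TZVP//B3LYP-D3(BJ)/def2-SVP in the gas phase, and with a reaction energy of -0.8 kcal/mol in electronic energy between the minima at the two ends of the path at ωB97M-V/def2-TZVP//B3LYP-D3(BJ)/def2-SVP in the gas phase. And the shift this time? Going from B3LYP-D3(BJ)/def2-SVP to ωB97M-V/def2-TZVP//B3LYP-D3(BJ)/def2-SVP, in electronic energy in the gas phase, lowers the barrier, counted from the minimum at the reactant end of the path, by 1.4 kcal/mol.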